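Which of the two new bonds has come further at the transition state of `CC(=O)[C:8](C)=[N+:9]=[N-:4].C[CH:6]=[S:1]>>CC(=O)[C@:8]1(C)[N:9]=[N:4][C@H:6](C)[S:1]1`, and how high does that transition state lie?

As drawn, from left to right, this step is a 1,3-dipolar cycloaddition of a diazo compound to a thiocarbonyl group. Partner A is `CC(=O)[C:8](C)=[N+:9]=[N-:4]`, which bears N4, C8 and N9, and partner B is `C[CH:6]=[S:1]`, which bears S1 and C6. In partner A, C8 carries a methyl group and a carbonyl group with its own methyl group, and it is double-bonded to N9, which is joined to the terminal N4. In partner B, C6 carries a methyl group and one hydrogen and is double-bonded to S1. Two bonds form, C8-S1 and N4-C6, and they close a five-membered ring of C8, N9, N4, C6 and S1. In the product, C8-N9 drops to a single bond and S1-C6 drops to a single bond.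

What does the transition state look like? The reacting atoms form a ring of five atoms, and the carbonyl group on C8 is s-cis, with its oxygen on the same side of its bond to C8 as the double bond C8-N9. The optimised saddle point has 2.47 Å for C8-S1 and 2.12 Å for N4-C6 at the transition state. The product end of the path has C8-S1 at 1.86 Å at the product end of the path and N4-C6 at 1.48 Å.

How far has each bond come? By bond order is meant the Wiberg bond order in the IAO basis, by charge the IAO charge, at B3LYP-D3(BJ)/def2-SVP. The two new bonds stand at a bond order of 0.31 for C8-S1 at the transition state and a bond order of 0.38 for N4-C6. The three old bonds stand at a bond order of 1.28 for C8-N9, a bond order of 1.51 for S1-C6 and a bond order of 2.26 for N9-N4. C8-S1 has made 33% of its change in bond order, and N4-C6 has made 37% of its change in bond order. At the transition state, N4-C6 and C8-S1 are about equally far along. Where does this point lie between the two ends? The saddle point is early, and along the path the bonds change in one stage.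

Which partner gives electrons to the other? For the frontier orbitals, the gap from the HOMO of partner A to the LUMO of partner B at B3LYP-D3(BJ)/def2-SVP, 4.3 eV, and the gap from the HOMO of partner B to the LUMO of partner A at B3LYP-D3(BJ)/def2-SVP, 4.3 eV, are about the same. The charges give the direction: partner A has given up 0.13 e of charge at the transition state, and partner B has taken up 0.13 e of charge at the transition state.

How high is the climb, and where does the step end? Unless something else is named, barriers are counted from the separated molecules and given in free energy (harmonic, 1 atm), in the gas phase, at PBE0-D3(BJ)/def2-SVP//B3LYP-D3(BJ)/def2-SVP. The calculation gives a 16.4 kcal/mol barrier above the separated molecules, in free energy (harmonic, 1 atm) at PBE0-D3(BJ)/def2-SVP//B3LYP-D3(BJ)/def2-SVP in the gas phase. The step ends with a reaction energy that comes to -14.7 kcal/mol between the separate, relaxed molecules of the two sides, in free energy (harmonic, 1 atm) at PBE0-D3(BJ)/def2-SVP//B3LYP-D3(BJ)/def2-SVP in the gas phase.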